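Which groups sit on the atoms that react? The step as drawn is `C[N:9]=[N+:1]=[N-:8].CO[C:4]1=[CH:7]CCC1=O>>CO[C@:4]12C(=O)CC[C@H:7]1[N:8]=[N:1][N:9]2C`. In the ketone, C4 carries a methoxy group and stands next to the carbonyl carbon, while C7 carries one hydrogen. Five carbon atoms make up that ring. In the azide, N9 carries the methyl group, N8 is the bare end of the chain, and N1 stands between them. Two bonds must form: N9-C4 and N8-C7. C4-C7 drops to a single bond, and N9-N1 drops to a single bond. As drawn, from left to right, this step is a 1,3-dipolar cycloaddition of an azide to an alkene.

What can be expected from the structures alone? The forecaster reasoned that the methoxy group would partly cancel the pull of the carbonyl on the double bond. That balance should keep the barrier from being sharply lowered. The forecaster argued that two sigma bonds would replace two pi bonds, so the reaction should run solidly downhill. The new quaternary centre at C4 and the fused bicycle should temper that a little.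

A barrier means nothing until its terms are fixed. First the convention: the level is ωB97M-V/def2-TZVP//B3LYP-D3(BJ)/def2-SVP in the gas phase, the energies are given in electronic energy and a barrier is counted from the separated molecules, unless something else is named. How high is the saddle point on that count? The calculation finds a 19.2 kcal/mol barrier at ωB97M-V/def2-TZVP//B3LYP-D3(BJ)/def2-SVP in the gas phase, in electronic energy, above the separated molecules. The blind forecast of 21.0 kcal/mol for the barrier in electronic energy above the separated molecules at ωB97M-V/def2-TZVP//B3LYP-D3(BJ)/def2-SVP in the gas phase was 1.8 kcal/mol too high, which counts as a hit.

What do the vibrations do to that figure? Next comes a 20.1 kcal/mol barrier at ωB97M-V/def2-TZVP//B3LYP-D3(BJ)/def2-SVP in the gas phase, in electronic energy with zero-point energy, above the separated molecules. Enthalpy brings a 19.5 kcal/mol barrier at ωB97M-V/def2-TZVP//B3LYP-D3(BJ)/def2-SVP in the gas phase, in enthalpy, above the separated molecules.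

The next quantity is the one that enters a rate constant: the full thermodynamic cost of reaching the saddle point at a given temperature and pressure. The harmonic treatment of the vibrations gives a 33.1 kcal/mol barrier at ωB97M-V/def2-TZVP//B3LYP-D3(BJ)/def2-SVP in the gas phase, in free energy (harmonic, 1 atm), above the separated molecules. Does the handling of the low modes matter? With them treated after Grimme, the computed value is a 33.4 kcal/mol barrier at ωB97M-V/def2-TZVP//B3LYP-D3(BJ)/def2-SVP in the gas phase, in free energy (low modes after Grimme, 1 atm), above the separated molecules. And the standard state? The harmonic case then comes to a 31.3 kcal/mol barrier at ωB97M-V/def2-TZVP//B3LYP-D3(BJ)/def2-SVP in the gas phase, in free energy (harmonic, 1 M), above the separated molecules. With the low modes treated after Grimme, it comes to a 31.5 kcal/mol barrier at ωB97M-V/def2-TZVP//B3LYP-D3(BJ)/def2-SVP in the gas phase, in free energy (low modes after Grimme, 1 M), above the separated molecules.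

So far every count has started from the separated molecules. From where else can it start? The complex of the two partners, the minimum at the reactant end of the path, gives a 23.0 kcal/mol barrier at ωB97M-V/def2-TZVP//B3LYP-D3(BJ)/def2-SVP in the gas phase, in electronic energy, above the complex of the two partners. The free energy from that same start is a 25.2 kcal/mol barrier at ωB97M-V/def2-TZVP//B3LYP-D3(BJ)/def2-SVP in the gas phase, in free energy (low modes after Grimme, 1 M), above the complex of the two partners. How far apart do the two starting points lie? Counted from the complex of the two partners the barrier in electronic energy at B3LYP-D3(BJ)/def2-SVP in the gas phase is 7.6 kcal/mol higher than counted from the separated molecules. One caution: in a basis of this size each partner borrows the other's basis functions once the two are close, which lowers the complex and the transition state by a few kcal/mol against the separated molecules (basis-set superposition).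

Where does the step lead? The path ends in a -22.0 kcal/mol reaction energy at ωB97M-V/def2-TZVP//B3LYP-D3(BJ)/def2-SVP in the gas phase, in electronic energy, between the minima at the two ends of the path. The geometry method finds a -14.8 kcal/mol reaction energy at B3LYP-D3(BJ)/def2-SVP in the gas phase, in electronic energy, between the minima at the two ends of the path. The separated molecules give a -25.9 kcal/mol reaction energy at ωB97M-V/def2-TZVP//B3LYP-D3(BJ)/def2-SVP in the gas phase, in electronic energy, between the separate, relaxed molecules of the two sides. Turning to the end point of the step, the blind forecast of -27.0 kcal/mol for the reaction energy in electronic energy between the separate, relaxed molecules of the two sides at ωB97M-V/def2-TZVP//B3LYP-D3(BJ)/def2-SVP in the gas phase was 1.1 kcal/mol too low, which counts as a hit.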